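`F[CH2:6]/[CH:1]=[CH:5]\[CH:4]=[CH:3]/[CH:10]=[CH2:11]>>F/[CH:6]=[CH:1]/[CH:5]=[CH:4]\[CH:3]=[CH:10]/[CH3:11]`

`C1CC([CH2:6]/[CH:1]=[CH:5]\[CH:4]=[CH:3]/[CH:10]=[CH2:11])C1>>C1CC(/[CH:6]=[CH:1]/[CH:5]=[CH:4]\[CH:3]=[CH:10]/[CH3:11])C1`

One class holds both reactions shown: taken from left to right as drawn, either one is a [1,7]-sigmatropic hydrogen shift.

The single change between the two structures is the group on C6: a fluorine atom in the fluoro member, a cyclobutyl group in the cyclobutyl member. On the left-hand side of each reaction stands an open chain of seven carbon atoms, running C6, C1, C5, C4, C3, C10, C11. There C6 is a saturated carbon that carries the group and H6, and C11 is a methylene end. The right-hand side holds the same seven-carbon chain, with C11 now a methyl end that carries the former H6 and C6 a doubly bonded carbon that carries the group and one hydrogen other than the former H6. In both members the new bond H6-C11 forms and H6-C6 breaks. Along the chain, C6-C1, C5-C4 and C3-C10 each rise to a double bond, and C1-C5, C4-C3 and C10-C11 each drop to a single bond. The varied group stands on C6 on both sides, directly on an atom whose bonds change. It is six chain bonds away from C11, the atom that takes up H6.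

What is compared throughout is the reaction energy at B3LYP-D3(BJ)/def2-SVP in the gas phase; reaction energies are ranked with their signs, the more negative being the lower, and not ranked at 1.0 kcal/mol or less apart; both reaction energies are defined alike: the difference between the reactant and the product, each at its lowest located minimum, with the left-hand side subtracted; structures are not part of the comparison: reactants and products are those of B3LYP-D3(BJ)/def2-SVP, and so are the harmonic frequencies; each free energy is that of ideal gases at 1 atm and 298.15 K. In electronic energy the reaction energy of the fluoro member is -4.7 kcal/mol and that of the cyclobutyl member -3.4 kcal/mol; the difference comes to 1.3 kcal/mol, and the lower value belongs to the fluoro member. For the reaction energy in free energy the calculation returns -4.9 kcal/mol for the fluoro member and -4.0 kcal/mol for the cyclobutyl member: too close to call, the difference being 0.9 kcal/mol. The difference, the cyclobutyl member's reaction energy less the fluoro member's, is itself a reaction energy: that of a formal exchange, the cyclobutyl member's reaction run forwards and the fluoro member's run backwards. Between electronic energy and free energy the shifts in reaction energy are -0.2 kcal/mol for the fluoro member, -0.6 kcal/mol for the cyclobutyl member; the difference reads +1.3 kcal/mol in electronic energy and +0.9 kcal/mol in free energy and so changes by 0.4 kcal/mol. The count for this class covers 140 pairs built from 63 reactions: the median shift of a reaction energy is 0.3 kcal/mol in size, the median change of a difference 0.5 kcal/mol; eight in ten differences change by 0.8 kcal/mol or less; of 90 pairs with a lower member in electronic energy, that member is still the lower in free energy in 80, the other one in none, and the call is too close in 10; this pair is part of that count. If a further pair from the class is to be judged, the difference in electronic energy serves as the estimate in free energy, to within 0.8 kcal/mol eight times out of ten; the lower member stays the lower in 80 of 90 pairs that can be ranked; for a single reaction energy the median shift, 0.3 kcal/mol, is not above the 0.5 kcal/mol by which a difference changes; what is measured is the change of the kind of energy, not the error of the harmonic treatment. Carried over unchanged, this pair's difference would be off by 0.4 kcal/mol, within the 0.8 kcal/mol allowed; the fluoro member lies lower in electronic energy, while in free energy no lower member can be named.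

How often such an estimate holds was counted on some computed cases of the class; for further cases it may hold less often.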